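The groups next to the metal open this case, and the drawing gives them. `[Au+:5]<-1(<-[C:2](c2c(nc(nc2)Sc2cc3c(cccc3)cc2)[NH2:1])#[C:3]1C)<-[P:4](C)(C)C>>[Au:5](<-[P:4](C)(C)C)[C:2]1=[C:3]([NH2+:1]c2nc(ncc21)Sc1cc2c(cc1)cccc2)C`. In the starting complex Au5 carries trimethylphosphine, and the alkyne C2-C3 lies side-on on the same gold. C3 carries a methyl group; C2 carries a pyrimidine ring, whose adjacent ring carbon bears the amino group N1, and a naphthyl group hangs through sulfur from the ring carbon between both ring nitrogens. The step is the attack of an ortho heteroatom on an aryl alkyne bound to gold. As drawn, C3-N1 forms, and Au5-C3 breaks, which closes a five-membered ring on the pyrimidine and leaves gold on C2 alone. OrbMol v2 (a neural network potential) provided energies and geometries. The complex bears a single positive charge in all, and no counterion was included.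

The forecaster had the drawing, the kind of step, the method and a note on the starting form, but no number. The forecaster took the phosphine for a strong donor that tempered the cationic gold only moderately, leaving the alkyne usefully activated. The methyl on C3 was judged to support positive charge there, and the aryl on C2 to draw gold towards a sigma bond at C2, which opened C3 to attack. The forecaster judged the nucleophile poor, however, reasoning that the lone pair on N1 was spread into the electron-poor diazine ring and had to twist out of conjugation, while the five-membered endo closure forced an awkward approach, the alkyne bending as N1 reached across the ring edge. With an ammonium nitrogen left on that ring and no base to take a proton in the gas phase, the step seemed uphill or roughly neutral, which pointed to a late saddle point and a sizeable barrier. It judged the thioaryl group too remote to have more than a minor electronic effect. At the saddle point the new bond between C3 and N1 was pictured as well formed but still long, and Au5-C3 as stretched most of the way to a non-bonded separation while gold settled onto C2.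

OrbMol v2 imitates ωB97M-V/def2-TZVPD, and a small network taught at that level on like steps corrected the electronic energies. Zero-point energy is left out of the electronic energies. The zero is the starting minimum, with gas-phase electronic energy. The step passes through a saddle point 20.1 kcal/mol above the start. One starting conformer stands behind the barrier. The guess for the barrier, 24.0 kcal/mol, proved 3.9 kcal/mol too high. End minus start is 0.4 kcal/mol, too little to call one the lower.

The geometry comes next. C3-N1 is 2.25 Å in the transition state and 1.52 Å after the step. The guess for C3-N1 in the transition structure, 1.80 Å, was 0.45 Å too short. Before the step Au5-C3 is 2.24 Å, at the transition state 2.79 Å, after the step 3.07 Å. The guess for Au5-C3 at the transition state, 2.80 Å, came out 0.01 Å too long. The remaining coordinates complete the picture. At the transition state Au5-C2 comes to 2.11 Å; it is 2.36 Å before the step and 2.07 Å after the step. At the transition state C2-C3 comes to 1.26 Å; it is 1.23 Å before the step and 1.34 Å after the step. At the saddle point the angle Au5-C2-C3 comes to 109°; it is 69° before the step and 127° after the step. Before the step Au5-P4 is 2.30 Å, at the transition state 2.30 Å, after the step 2.31 Å.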